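How high is the barrier of the step `CO[C@@H:8]1[C:5](=O)[CH:3]=[C:1]1OC(F)(F)F>>CO/[CH:8]=[C:1](/OC(F)(F)F)[CH:3]=[C:5]=O`, and how far does that number move with the kind of energy and the level of theory?

The four-membered ring of the reactant holds C1, C3, C5 and C8. C8 carries a methoxy group and one hydrogen, C5 is the carbonyl carbon, C3 carries one hydrogen, and C1 carries the trifluoromethoxy group. As drawn, C5-C8 breaks, C1-C8 rises to a double bond, C5-C3 rises to a double bond, and C3-C1 drops to a single bond. As drawn, from left to right, this step is an electrocyclic ring opening of a cyclobutenone to a vinylketene.

The forecaster mistakenly reasoned that the methoxy group on C8 would rotate outward as C5-C8 stretched, though the drawn product, with that group cis to C3, requires it to rotate inward. From that mistaken premise, the forecaster reasoned that the lone pair of that group would then stabilise the breaking bond at the transition state. The forecaster thought that the trifluoromethoxy group should have a small effect, since C1 would not rotate. The forecaster expected a barrier somewhat below that of the unsubstituted ring. The forecaster argued that opening the ring should favour the ketene, and that leaving a conjugated enone should cost some stability. The forecaster concluded that the enol ether double bond and the conjugated ketene should bring the balance near zero, marginally uphill.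

Numbers need a convention: energies are given in electronic energy at ωB97M-V/def2-TZVP//B3LYP-D3(BJ)/def2-SVP in the gas phase, unless something else is named, and a barrier is counted from the reactant at its lowest located minimum. The reference value for this saddle point is a barrier of 34.7 kcal/mol in electronic energy above the reactant at its lowest located minimum at ωB97M-V/def2-TZVP//B3LYP-D3(BJ)/def2-SVP in the gas phase. For this climb, the blind forecast of 25.0 kcal/mol for the barrier in electronic energy above the reactant at its lowest located minimum at ωB97M-V/def2-TZVP//B3LYP-D3(BJ)/def2-SVP in the gas phase came out 9.7 kcal/mol too low.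

Zero-point energy is the vibrational energy that a molecule keeps even at absolute zero. With that term included, the calculation arrives at a barrier of 32.9 kcal/mol in electronic energy with zero-point energy above the reactant at its lowest located minimum at ωB97M-V/def2-TZVP//B3LYP-D3(BJ)/def2-SVP in the gas phase. Enthalpy comes next, with a barrier of 32.9 kcal/mol in enthalpy above the reactant at its lowest located minimum at ωB97M-V/def2-TZVP//B3LYP-D3(BJ)/def2-SVP in the gas phase. Free energy then brings a barrier of 33.2 kcal/mol in free energy (harmonic, 1 atm) above the reactant at its lowest located minimum at ωB97M-V/def2-TZVP//B3LYP-D3(BJ)/def2-SVP in the gas phase. The treatment of low modes yields a barrier of 33.1 kcal/mol in free energy (low modes after Grimme, 1 atm) above the reactant at its lowest located minimum at ωB97M-V/def2-TZVP//B3LYP-D3(BJ)/def2-SVP in the gas phase. The change of standard state yields a barrier of 33.2 kcal/mol in free energy (harmonic, 1 M) above the reactant at its lowest located minimum at ωB97M-V/def2-TZVP//B3LYP-D3(BJ)/def2-SVP in the gas phase. With both changes in place, the figure is a barrier of 33.1 kcal/mol in free energy (low modes after Grimme, 1 M) above the reactant at its lowest located minimum at ωB97M-V/def2-TZVP//B3LYP-D3(BJ)/def2-SVP in the gas phase.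

Turning to the level of theory, the barrier in electronic energy above the reactant at its lowest located minimum in the gas phase, always with the saddle point and the minima on both sides as optimised at B3LYP-D3(BJ)/def2-SVP, comes to 29.6 kcal/mol at B3LYP-D3(BJ)/def2-SVP, 30.6 kcal/mol at B3LYP/6-31G(d), 35.6 kcal/mol at ωB97X-D/def2-SVP, 34.9 kcal/mol at ωB97X-D/def2-TZVP and 34.7 kcal/mol at ωB97M-V/def2-TZVP. Each of the others can be set against the level of the geometries. First, going from B3LYP-D3(BJ)/def2-SVP to B3LYP/6-31G(d)//B3LYP-D3(BJ)/def2-SVP, in electronic energy in the gas phase, moves the barrier, counted from the reactant at its lowest located minimum, by 1.0 kcal/mol, which counts as about the same. Next, going from B3LYP-D3(BJ)/def2-SVP to ωB97X-D/def2-SVP//B3LYP-D3(BJ)/def2-SVP, in electronic energy in the gas phase, raises the barrier, counted from the reactant at its lowest located minimum, by 6.0 kcal/mol. Finally, going from B3LYP-D3(BJ)/def2-SVP to ωB97X-D/def2-TZVP//B3LYP-D3(BJ)/def2-SVP, in electronic energy in the gas phase, raises the barrier, counted from the reactant at its lowest located minimum, by 5.3 kcal/mol.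

The step leads to the vinylketene `CO/C=C(\C=C=O)OC(F)(F)F`. The path closes with a reaction energy in electronic energy between the minima at the two ends of the path at ωB97M-V/def2-TZVP//B3LYP-D3(BJ)/def2-SVP in the gas phase that comes to 3.0 kcal/mol. The calculation gives a reaction energy in electronic energy between the minima at the two ends of the path at B3LYP-D3(BJ)/def2-SVP in the gas phase that comes to -0.7 kcal/mol. The step also has a reaction energy in electronic energy between the separate, relaxed molecules of the two sides at ωB97M-V/def2-TZVP//B3LYP-D3(BJ)/def2-SVP in the gas phase that comes to -1.0 kcal/mol. The blind forecast of 1.0 kcal/mol for the reaction energy in electronic energy between the separate, relaxed molecules of the two sides at ωB97M-V/def2-TZVP//B3LYP-D3(BJ)/def2-SVP in the gas phase came out 2.0 kcal/mol too high, which counts as a hit.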